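The bonds that have to be made and broken can be read from the labelled reaction `C[c:10]1[n:1][cH:8][cH:7][n:2][n:11]1.C1CC1[CH:6]=[CH2:5]>>C[C@@:10]12[N:1]=[CH:8][C@@H:7]([N:2]=[N:11]1)[C@@H:6](C1CC1)[CH2:5]2`. The step drawn here, read from left to right, is a Diels-Alder reaction of an azine with an alkene. The azine `C[c:10]1[n:1][cH:8][cH:7][n:2][n:11]1` is a six-membered ring of three carbon atoms and three nitrogen atoms, running C10, N1, C8, C7, N2, N11 and back to C10. N2 and N11 are neighbours. N1 is separated from that pair by C10 on one side and by C8 and C7 on the other. C10 lies between N1 and N11, and it carries a methyl group and no hydrogen. C7 lies between C8 and N2, and C7 and C8 carry one hydrogen each. The alkene `C1CC1[CH:6]=[CH2:5]` has a methylene end at C5, with two hydrogens. Its other alkene carbon, C6, carries one hydrogen and a cyclopropyl group. Both molecules are neutral as drawn, with no formal charge on any atom.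

Two bonds have to form: C10-C5 and C7-C6. Each links a ring carbon of the azine to a carbon of the alkene. Two ring atoms separate C10 from C7 along either path round the ring, so the two carbons of the alkene span the ring. No bond has to break, and every other change is one of bond order. C5-C6 drops to a single bond. In the azine ring, C10-N11, C10-N1, N2-C7 and C8-C7 each drop to a single bond, while N11-N2 and N1-C8 each rise to a double bond. The methyl group and the cyclopropyl group take part in none of these changes.

The product `C[C@@:10]12[N:1]=[CH:8][C@@H:7]([N:2]=[N:11]1)[C@@H:6](C1CC1)[CH2:5]2` is bicyclic, with C10 and C7 as bridgeheads joined by three bridges of two atoms each: N1 and C8, N11 and N2, C5 and C6. C10 now bears the methyl group, N1, N11 and C5, and C7 bears its hydrogen, C8, N2 and C6.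

In this class two molecules meet at the saddle point; level, geometries and harmonic frequencies: B3LYP-D3(BJ)/def2-SVP; ideal gases, 298.15 K, 1 atm each; barriers count from the separated molecules. The Gibbs free energy of activation is the electronic barrier plus the changes in zero-point energy and thermal enthalpy, plus the entropy term, which is minus the temperature times the change in entropy. This reaction's barrier: 16.7 kcal/mol in electronic energy, 32.6 kcal/mol in free energy; the correction is +15.9 kcal/mol. By itself the entropy term is +15.1 kcal/mol: two molecules that moved freely are one unit at the saddle point, and that motion is now vibration. 223 reactions counted for the class: a median correction of +16.0 kcal/mol, four in five between +15.1 kcal/mol and +17.0 kcal/mol; here it lies inside that range. Adding 16.0 kcal/mol to the electronic barrier of each of these reactions gave the one in free energy to within 1.0 kcal/mol in at least four cases in five: the margin to keep. This reaction's own sum, 32.7 kcal/mol, misses the computed 32.6 kcal/mol by 0.1 kcal/mol: inside the margin.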